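The question is how high the barrier of the step `COC(=O)c1ccc(/[CH:2]=[S+:3]/[O-:8])cc1.CC(=O)[C:7]#[CH:9]>>COC(=O)c1ccc([C@H:2]2[S:3][O:8][C:7](C(C)=O)=[CH:9]2)cc1` is, how long the two forming bonds are at the transition state, and where on the path that transition state stands.

The forecaster thought that the acetyl group on C7 would draw density out of the triple bond and leave C9 as the electrophilic end. The step drawn here, read from left to right, is a 1,3-dipolar cycloaddition of a sulfine (a thiocarbonyl oxide) to an alkyne. Partner A is `COC(=O)c1ccc(/[CH:2]=[S+:3]/[O-:8])cc1`, which bears C2, S3 and O8, and partner B is `[CH:9]#[C:7]C(C)=O`, which bears C7 and C9.

The structures show the following. In partner A, C2 carries one hydrogen and an aryl ring with a methyl ester group opposite it, S3 bears a formal positive charge and O8 a formal negative charge. In partner B, C9 is the terminal alkyne carbon and C7 carries the acetyl group. Two bonds must form, C2-C9 and O8-C7. C2-S3 drops to a single bond, and C9-C7 drops to a double bond. The product is a ring of five atoms, with sulfur bonded to oxygen.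

The forecaster reasoned that C2 would stay the most nucleophilic end of the dipole in spite of the ester group on its aryl ring. It expected C2-C9 to lead at the transition state and O8-C7 to lag, with O8 closing onto C7 only as charge redistributes. It guessed a noticeably longer O8-C7 than C2-C9. The forecaster reasoned that bending the alkyne at both ends and ending the delocalization of the dipole would cost energy, and that the acetyl group would keep the barrier from being high. It concluded that both forming bonds would still be long and the alkyne only partly bent at the transition state, and that this transition state would be early.

The calculation starts from the frontier orbitals. Partner A has the HOMO of partner A at -6.5 eV at B3LYP-D3(BJ)/def2-SVP and the LUMO of partner A at -3.0 eV at B3LYP-D3(BJ)/def2-SVP. Partner B has the HOMO of partner B at -7.4 eV at B3LYP-D3(BJ)/def2-SVP and the LUMO of partner B at -1.8 eV at B3LYP-D3(BJ)/def2-SVP. The gap from the HOMO of partner B to the LUMO of partner A at B3LYP-D3(BJ)/def2-SVP, 4.4 eV, is smaller than the gap from the HOMO of partner A to the LUMO of partner B at B3LYP-D3(BJ)/def2-SVP, 4.7 eV.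

Next comes the saddle point, where the reacting atoms form a ring of five atoms. The optimised structure carries a single imaginary frequency of 413i cm-1. Along the path the bonds change in one stage.

For the new carbon-carbon bond the calculation shows C2-C9 at 1.51 Å at the product end of the path and C2-C9 at 2.08 Å at the transition state. The forecast of 2.20 Å for C2-C9 came out 0.12 Å too long, which counts as a hit.

The new carbon-oxygen bond appears with O8-C7 at 1.36 Å at the product end of the path and O8-C7 at 2.30 Å at the transition state. The forecast of 2.50 Å for O8-C7 came out 0.20 Å too long.

Electronic structure is the next matter. Charges are IAO charges and bond orders are Wiberg bond orders in the IAO basis, at B3LYP-D3(BJ)/def2-SVP. The atoms of partner A that take new bonds have -0.36 e on C2 at the reactant end of the path and -0.26 e on C2 at the transition state, then -0.77 e on O8 at the reactant end of the path and -0.70 e on O8 at the transition state. Those of partner B have -0.19 e on C9 at the reactant end of the path and -0.21 e on C9 at the transition state, then -0.06 e on C7 at the reactant end of the path and 0.01 e on C7 at the transition state.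

The two forming bonds have a bond order of 0.41 for C2-C9 and a bond order of 0.23 for O8-C7. The three remaining bonds of the reacting framework have a bond order of 1.24 for C2-S3, a bond order of 2.43 for C9-C7 and a bond order of 1.18 for S3-O8. C2-C9 stands at 40% of its change in bond order, and O8-C7 stands at 21% of its change in bond order. On average the two forming bonds stand at 31% of their change in bond order, with a synchronicity of 0.68 at the transition state. The blind forecast that the transition state would be early holds: this is an early transition state.

The energies remain. Energies are given in electronic energy at ωB97M-V/def2-TZVP//B3LYP-D3(BJ)/def2-SVP in the gas phase, unless something else is named, and a barrier is counted from the complex of the two partners. Across the whole step the calculation has a reaction energy in electronic energy between the minima at the two ends of the path at ωB97M-V/def2-TZVP//B3LYP-D3(BJ)/def2-SVP in the gas phase that comes to -50.7 kcal/mol. For the climb to the saddle point it gives a barrier of 20.5 kcal/mol in electronic energy above the complex of the two partners at ωB97M-V/def2-TZVP//B3LYP-D3(BJ)/def2-SVP in the gas phase. The blind forecast of 16.0 kcal/mol for the barrier in electronic energy above the complex of the two partners at ωB97M-V/def2-TZVP//B3LYP-D3(BJ)/def2-SVP in the gas phase came out 4.5 kcal/mol too low.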